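What has to be made and broken in `C=CC[N+:7](=[CH2:6])[O-:4].C/[CH:1]=[CH:3]/[N+](=O)[O-]>>C=CC[N:7]1[CH2:6][C@H:1](C)[C@@H:3]([N+](=O)[O-])[O:4]1`?

As drawn, from left to right, this step is a 1,3-dipolar cycloaddition of a nitrone to an alkene.

Two bonds have to be made: C6-C1 and O4-C3. C6-C1 joins the methylene end of the nitrone to the alkene carbon that bears the methyl group, and O4-C3 joins the nitrone oxygen to the alkene carbon that bears the nitro group. C6-N7 drops to a single bond, and C1-C3 drops to a single bond. The nitrone `C=CC[N+:7](=[CH2:6])[O-:4]` has N7 as its middle atom, with a positive formal charge; N7 holds C6 by a double bond, O4 by a single bond, and an allyl group as its third substituent. O4 has a negative formal charge. The alkene `C/[CH:1]=[CH:3]/[N+](=O)[O-]` carries its methyl group and its nitro group trans across C1-C3, with one hydrogen on each of these two carbons. In the product `C=CC[N:7]1[CH2:6][C@H:1](C)[C@@H:3]([N+](=O)[O-])[O:4]1`, N7, C6, C1, C3 and O4 make up a ring of five atoms, N7 and O4 are neutral, and C1 and C3 are stereocentres.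

Every structure stays as optimised in the gas phase; a solvent model changes the energy alone; the barriers told here are electronic energies, all at B3LYP-D3(BJ)/def2-SVP; each barrier stands above the separated molecules. From the gas phase to a conductor-like polarizable continuum model of acetonitrile this step's barrier goes from 2.3 kcal/mol to 5.2 kcal/mol; that makes a shift of +2.9 kcal/mol. With 489 steps of this class counted, eight of ten shifts lie from +1.6 kcal/mol to +4.4 kcal/mol, around a median of +3.0 kcal/mol; this step, itself counted, lies within that span. Should a further step of the class come up, add 3.0 kcal/mol to the value in the gas phase, and the result estimates that step's barrier in the conductor-like model of acetonitrile; the margin on that is 1.4 kcal/mol (so far does the span reach from its median); no error of a continuum model is in that margin, only the spread of the shift. Taking this step as the case, 2.3 kcal/mol plus 3.0 kcal/mol is 5.3 kcal/mol, and the calculation in the conductor-like model of acetonitrile has 5.2 kcal/mol, a distance of 0.1 kcal/mol, inside the margin; had nothing been added, 2.9 kcal/mol would lie between the two. On the same geometries the more reliable ωB97M-V/def2-TZVP gives this step a gas-phase barrier of 9.3 kcal/mol.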